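Read the groups at the reacting atoms straight off the drawing, all of you: `O=[C:9]1[CH2:1][C@@H:2](c2cccc(Cl)c2)[O:5]1>>O=[C:9]=[CH2:1].Clc1cccc([CH:2]=[O:5])c1`. As drawn, from left to right, this step is a [2+2] cycloreversion of a beta-lactone to a ketene and a carbonyl compound. What stands on the left? You see `O=[C:9]1[CH2:1][C@@H:2](c2cccc(Cl)c2)[O:5]1`, one molecule built on a four-membered ring. What sits on C2? You find an aryl ring, with a chlorine meta to the point of attachment, and C2 is also the stereocentre of the drawing. Which group is next door? C1 is a methylene carbon, and it links C2 to C9, the carbon of the carbonyl group. And O5? It is the ester oxygen, joined to C9 and to the benzylic carbon C2.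

What stands on the right? You see two molecules: the ketene `[CH2:1]=[C:9]=O` and meta-chlorobenzaldehyde `[O:5]=[CH:2]c1cccc(Cl)c1`. In the ketene, C9 is the middle carbon and C1 the methylene end. In the aldehyde, C2 is the carbonyl carbon and O5 the carbonyl oxygen, and C2 is a stereocentre no longer. Which bonds are gone? C1-C2 breaks, and O5-C9 breaks. Which bonds are new? On the product side, you find no newly joined pair of atoms. C1-C9 rises to a double bond in the ketene. C2-O5 rises to a double bond in the aldehyde.

A reaction energy here is the product side's energy less the reactant side's, taken between the separate, relaxed molecules of the two sides; a single level serves throughout, B3LYP-D3(BJ)/def2-SVP in the gas phase, for geometries and harmonic frequencies too; throughout this class one molecule becomes two. For this step the calculation gives a reaction energy of 26.8 kcal/mol in electronic energy and of 21.6 kcal/mol with zero-point energy: its correction is -5.2 kcal/mol. Splitting one molecule into two turns some vibrations into free motion; each vibration holds zero-point energy even at absolute zero, and the product side carries less of that energy. Taking every class together, over 8,144 computed steps in which one molecule becomes two, none larger than 24 non-hydrogen atoms, the corrections centre on a median of -3.8 kcal/mol, with four in five between -5.0 kcal/mol and -2.4 kcal/mol; without a class to go by, the estimate is the electronic reaction energy less 3.8 kcal/mol, give or take 1.4 kcal/mol. -5.1 kcal/mol is the median correction of 167 counted steps of this one class; four in five of them lie from -5.8 kcal/mol to -4.6 kcal/mol; this step lies inside that range. On a further step of the class the estimate of the reaction energy with zero-point energy is its electronic reaction energy less 5.1 kcal/mol, give or take 0.7 kcal/mol (how far that range reaches from its median); the two margins come from how far the corrections scatter; the error of the level itself is in neither. For this step the count of molecules alone leads to 23.0 kcal/mol, the calculation to 21.6 kcal/mol: a gap of 1.4 kcal/mol, inside the count's margin of 1.4 kcal/mol. By the class's rule the estimate is 26.8 kcal/mol less 5.1 kcal/mol, or 21.7 kcal/mol: a gap of 0.1 kcal/mol to the computed 21.6 kcal/mol, inside that rule's margin of 0.7 kcal/mol; on this step the class's rule is the closer of the two.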